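The pentafluorophenyl member: `Fc1c(F)c(F)c([C:7]2=[CH:9][C:10](=[O:3])[C:5](=[O:2])[O:6]2)c(F)c1F>>Fc1c(F)c(F)c([C:7]([CH:9]=[C:10]=[O:3])=[O:6])c(F)c1F.[C-:5]#[O+:2]`. The difluoromethyl member: `FC(F)[C:7]1=[CH:9][C:10](=[O:3])[C:5](=[O:2])[O:6]1>>FC(F)[C:7]([CH:9]=[C:10]=[O:3])=[O:6].[C-:5]#[O+:2]`. The two reactions drawn here belong to one class: read from left to right, each is a loss of carbon monoxide from a furan-2,3-dione to an alpha-oxoketene.

The pentafluorophenyl member and the difluoromethyl member share one core, a five-membered ring of four carbons and one oxygen. Around the ring run C7, C9, C10, C5 and O6: C7 and C9 are doubly bonded, C10 carries the carbonyl oxygen O3, C5 carries the carbonyl oxygen O2, and O6 links C5 back to C7. In both members two bonds break, O6-C5 and C5-C10, and no bond forms. C5 leaves with O2 as carbon monoxide, in which C5-O2 is a triple bond. The ring opens to a chain. In that chain O6-C7 rises to a double bond, C9-C7 drops to a single bond and C10-C9 rises to a double bond, so C9, C10 and O3 make up the ketene unit, and C7 with O6 is a ketone carbonyl joined to it. The one group that differs stands on C7. In the pentafluorophenyl member it is a benzene ring with fluorine on five positions, bound to C7 through its sixth carbon; in the difluoromethyl member it is a single carbon bearing two fluorines and one hydrogen. C7 is an end of neither breaking bond: it is next to O6, an end of O6-C5, and the group stays on C7 in the ketene product.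

The numbers compared are electronic energies at B3LYP-D3(BJ)/def2-SVP; both members' barriers are counted from the reactant at its lowest located minimum; no structure is optimised anew in the solvent model: the geometries are the gas-phase ones; two barriers that lie 1.0 kcal/mol or less apart count as too close to call. In the gas phase the barrier is 27.0 kcal/mol for the pentafluorophenyl member and 23.9 kcal/mol for the difluoromethyl member, a gap of 3.1 kcal/mol with the difluoromethyl member as the lower. The pentafluorophenyl member's barrier stands at 28.7 kcal/mol and the difluoromethyl member's at 25.4 kcal/mol in a conductor-like polarizable continuum model of toluene; the gap is 3.3 kcal/mol, and the lower barrier is the difluoromethyl member's. Set against the gas phase, the conductor-like model of toluene moves the pentafluorophenyl member's barrier by +1.7 kcal/mol and the difluoromethyl member's by +1.5 kcal/mol: the gap (the difluoromethyl member's barrier less the pentafluorophenyl member's) goes from -3.1 kcal/mol to -3.3 kcal/mol and so moves by 0.2 kcal/mol. Among 345 counted pairs that 238 reactions of the class form, a single barrier moves by a median of 1.6 kcal/mol, the gap of a pair by a median of 0.2 kcal/mol, signs left aside; eight of ten gaps keep within 0.5 kcal/mol; 196 of the pairs have a gap that is called in the gas phase: in the conductor-like model of toluene the order is kept in 185 of these, turned round in none and too close to call in 11; the count holds this pair too. Where a further pair of the class comes in, take the gap in the gas phase as the estimate of the gap in the conductor-like model of toluene, usually to within 0.5 kcal/mol; a single barrier is another matter: its median move, 1.6 kcal/mol, is at least twice the gap's, 0.2 kcal/mol; what is counted is how the change of medium carries through a pair, not the error of the continuum model. This pair's gap moves by 0.2 kcal/mol, within the 0.5 kcal/mol that eight of ten keep; the pair's order holds: the difluoromethyl member has the lower barrier in the gas phase and in the conductor-like model of toluene.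

How often such an estimate holds was counted on some computed cases of the class; for further cases it may hold less often.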